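Study notes, one fragmentation step. The forecaster could see the structures, the bonds that change, the level and the medium; it could see no length, no bond order and no energy from the calculation.

The reaction as drawn: `O=[C:3](O)[CH2:7][CH2:4][O:5]O>>[CH2:4]=[CH2:7].O=[C:3](O)[O:5]O`.

Reading the drawing slowly: the reactant `O=[C:3](O)[CH2:7][CH2:4][O:5]O` has a carboxyl group whose carbon C3 is bonded to C7. C7 is bonded to C4, and C4 carries O5. O5 is bonded to one further oxygen with its hydrogen, so the chain ends in a hydroperoxide group. The products are `[CH2:4]=[CH2:7]`, which is ethylene, and `O=[C:3](O)[O:5]O`, where the carboxyl carbon carries the peroxide oxygen directly. C3-O5 forms, C7-C3 breaks, C4-O5 breaks, and C4-C7 rises to a double bond. So two bonds break and one forms. No hydrogen moves anywhere, and the two peroxide oxygens stay joined. The reacting atoms C3, C7, C4 and O5 make up a ring of four atoms at the transition state.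

To the forecaster this was a tight ring with no hydrogen shuttling available. The forecaster reasoned that two bonds breaking and one forming in so small an array should be electronically unfavourable for a concerted path. The forecaster expected that constraint to dominate the step and to decide the height of the barrier. The forecaster thought the carboxyl group should help only a little. The forecaster expected its carbonyl oxygen and hydroxyl to render C3 electrophilic, so that O5 could attach as C7-C3 loosened. The forecaster expected all three changing bonds to be strongly engaged at the transition state. The forecaster reasoned that C3-O5 should still be far from a full bond there. C4-O5 should already be clearly stretched. With both breaking bonds elongated and the forming bond only partly made, the transition state should sit centrally on the path.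

Now the calculation, one item at a time. On the shape of the route, the path has a single stage. For the energies, barriers are counted from the minimum at the reactant end of the path; unless something else is named they are given in electronic energy, in the gas phase, at ωB97M-V/def2-TZVP//B3LYP-D3(BJ)/def2-SVP. For the overall balance the calculation has a reaction energy of 17.0 kcal/mol in electronic energy between the minima at the two ends of the path at ωB97M-V/def2-TZVP//B3LYP-D3(BJ)/def2-SVP in the gas phase. The climb comes out as a 71.5 kcal/mol barrier in electronic energy above the minimum at the reactant end of the path at ωB97M-V/def2-TZVP//B3LYP-D3(BJ)/def2-SVP in the gas phase. The blind forecast of 72.0 kcal/mol for the barrier in electronic energy above the minimum at the reactant end of the path at ωB97M-V/def2-TZVP//B3LYP-D3(BJ)/def2-SVP in the gas phase lies 0.5 kcal/mol over the calculated value and counts as a hit.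

Next the geometry, bond by bond. Toward the product the new bond settles at a C3-O5 distance of 1.34 Å at the product end of the path, and the saddle point has a C3-O5 distance of 1.56 Å at the transition state. The forecast of 1.95 Å for C3-O5 is 0.39 Å longer than the calculated value. The carbon-oxygen bond of the chain runs from a C4-O5 distance of 1.41 Å at the reactant end of the path to a C4-O5 distance of 1.98 Å at the transition state. The forecast of 2.05 Å for C4-O5 is 0.07 Å longer than the calculated value and counts as a hit. The carbon-carbon bond to the carboxyl group runs from a C7-C3 distance of 1.51 Å at the reactant end of the path to a C7-C3 distance of 1.90 Å at the transition state.

Then the motion across the barrier. The saddle point has a single imaginary frequency of 618i cm-1. In that mode, C7-C3 makes up 70% of the stretching of the three forming and breaking bonds in the imaginary mode, while C4-O5 makes up 17% of the stretching of the three forming and breaking bonds in the imaginary mode and C3-O5 makes up 13% of the stretching of the three forming and breaking bonds in the imaginary mode.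

A note on conventions for the rest: by bond order is meant the Wiberg bond order in the IAO basis, by charge the IAO charge, at B3LYP-D3(BJ)/def2-SVP. The chain carbon C4 carries a charge of -0.03 e on C4 at the reactant end of the path and then a charge of -0.07 e on C4 at the transition state. Its neighbour C7 carries a charge of -0.31 e on C7 at the reactant end of the path and then a charge of -0.35 e on C7 at the transition state.

On the bonds themselves, the saddle point shows C3-O5 with a bond order of 0.69, C7-C3 with a bond order of 0.47 and C4-O5 with a bond order of 0.35. The link between the two chain carbons appears as C4-C7 with a bond order of 1.37. The bond order of C7-C3 at the transition state, 0.47, is larger than that of C4-O5, 0.35. C3-O5 stands at 64% of its change in bond order at the transition state, and C4-O5 stands at 65% of its change in bond order. At the transition state, C4-O5 and C3-O5 are about equally far along, and along the path C3-O5 and C4-O5 change together. C7-C3 stands at 52% of its change in bond order at the transition state. On average the three forming and breaking bonds stand at 60% of their change in bond order, with a synchronicity of 0.93 at the transition state. As for where the saddle point sits on the path, the blind forecast that the transition state would be central does not hold: the transition state is late.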